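`C1CC1[C:5]([CH:7]=[CH2:8])=[O:3].C1C[CH:1]=[CH:9]1>>C1CC1[C:5]1=[CH:7][CH2:8][C@H:9]2CC[C@H:1]2[O:3]1`

`C=C[C:5]([CH:7]=[CH2:8])=[O:3].C1C[CH:1]=[CH:9]1>>C=C[C:5]1=[CH:7][CH2:8][C@H:9]2CC[C@H:1]2[O:3]1`

One class holds both reactions shown: taken from left to right as drawn, either one is a hetero-Diels-Alder reaction of a heterodiene with an alkene.

The single change between the two structures lies on C5: the cyclopropyl member carries a cyclopropyl group there, the vinyl member a vinyl group. On the left-hand side of each reaction stand two molecules, a ketone and cyclobutene. In the ketone, C5 is doubly bonded to O3 and singly bonded to C7, and C7 is doubly bonded to C8; in cyclobutene the double bond joins C1 and C9. The right-hand side of each reaction holds one molecule, in which two rings share the C9-C1 bond: the four-membered ring of cyclobutene and a new six-membered ring of O3, C5, C7, C8, C9 and C1. The right-hand side has two bonds that the left-hand side lacks: C8-C9 forms and O3-C1 forms. Of the double bonds on the left-hand side, C8-C7 drops to a single bond, C5-O3 drops to a single bond, and C9-C1 drops to a single bond. C7-C5 rises to a double bond. The changed group sits on C5 on both sides. C5 is itself an atom whose bonds change, in C5-O3 and C7-C5, and it stands next to O3, which carries the new bond O3-C1. On the right-hand side C5 is a ring atom, with the group outside the six-membered ring.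

One definition serves both members: right-hand side less left-hand side, taken between the separate, relaxed molecules of the two sides; what is compared throughout is the electronic reaction energy in the gas phase; reactants and products keep the structures optimised at B3LYP-D3(BJ)/def2-SVP, at whichever level their energy is computed; two reaction energies within 1.0 kcal/mol of each other are too close to call; otherwise the more negative one is named as the lower. For the reaction energy at M06-2X/def2-TZVP the calculation returns -33.0 kcal/mol for the cyclopropyl member and -37.8 kcal/mol for the vinyl member; the vinyl member's reaction energy is the lower of the two, by 4.8 kcal/mol. Taken at ωB97M-V/def2-TZVP, the reaction energy is -32.8 kcal/mol in the cyclopropyl member's case and -36.9 kcal/mol in the vinyl member's; the difference comes to 4.1 kcal/mol, and the lower value belongs to the vinyl member. The vinyl member's reaction energy less the cyclopropyl member's equals the energy of an exchange on paper, in which the vinyl member's reaction runs forwards and the cyclopropyl member's backwards. On going from M06-2X/def2-TZVP to ωB97M-V/def2-TZVP the reaction energy of the cyclopropyl member shifts by +0.2 kcal/mol, the one of the vinyl member by +0.9 kcal/mol; that takes the difference from -4.8 kcal/mol to -4.1 kcal/mol: a change of 0.7 kcal/mol. Within the class (112 counted pairs from 141 reactions), this change of level shifts a reaction energy by 0.5 kcal/mol and the difference within a pair by 0.3 kcal/mol, median sizes; in eight pairs out of ten the difference changes by at most 0.5 kcal/mol; ranking is possible at M06-2X/def2-TZVP for 85 pairs: at ωB97M-V/def2-TZVP the ranking comes out the same in 80, opposite in none, too close to call in 5; the pairs counted for the class include this pair. On a further pair from this class, the difference at M06-2X/def2-TZVP serves as the estimate at ωB97M-V/def2-TZVP, to within 0.5 kcal/mol eight times out of ten; in 80 of the 85 ranked pairs the lower member stays the same; single reaction energies are shifted more, but less than twice as much: 0.5 kcal/mol against 0.3 kcal/mol in the median; the accuracy of either level is not what these counts test. Carried over unchanged, this pair's difference would be off by 0.7 kcal/mol, outside the 0.5 kcal/mol allowed; the ranking is the same both times: the vinyl member lies lower at M06-2X/def2-TZVP and at ωB97M-V/def2-TZVP.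

How often such an estimate holds was counted on some computed cases of the class; for further cases it may hold less often.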